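`C[C:2]1(C)[CH:9]=[CH:3][CH:1]=[C:5](c2ccccc2F)[S:8]1`

Start with what you can read straight off the drawing. Which groups sit at the reacting atoms? C2 carries two methyl groups and is bonded to S8 and C9. C5 carries a phenyl ring with a fluorine on the carbon next to the point of attachment, and C5 is also bonded to S8 and C1. The ring holds six atoms: S8, C2, C9, C3, C1 and C5. Here is the step as drawn: `C[C:2]1(C)[CH:9]=[CH:3][CH:1]=[C:5](c2ccccc2F)[S:8]1>>C[C:2](C)=[CH:9]/[CH:3]=[CH:1]\[C:5](c1ccccc1F)=[S:8]`.

As drawn, from left to right, this step is a six-electron ring opening of a 2H-thiopyran, in which the bond from sulfur to the saturated ring carbon breaks, to an open-chain thiocarbonyl compound with a cis middle double bond.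

What must change in the drawing? S8-C2 breaks. S8-C5, C2-C9 and C3-C1 each rise to a double bond, and C9-C3 and C1-C5 each drop to a single bond.

What would you expect from these structures alone? The forecaster reasoned that this step should be one pericyclic event through one transition state. It reasoned that the two methyl groups would stabilise the emerging double bond and that the aryl group would conjugate with the new thiocarbonyl. The forecaster argued that the carbon-sulfur pi bond gained would be weak and that the open chain would lie above the ring. That should place the transition state late, with the sulfur-carbon distance already long. The forecaster judged the height of the barrier from the intrinsic cost of this kind of opening combined with that energy gap.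

Now to the path: barriers are counted from the minimum at the reactant end of the path; unless something else is named they are given in electronic energy, in the gas phase, at B3LYP-D3(BJ)/def2-SVP. For the bonds themselves, the bond orders are of Wiberg's kind, in the IAO basis and the charges are IAO charges.

Keep your eye on S8 and C2 as you walk along: at 23% of the stretch of the path in which the bonds change the electronic energy at B3LYP-D3(BJ)/def2-SVP in the gas phase is 14.4 kcal/mol above the minimum at the reactant end of the path, with S8-C2 at 2.17 Å (bond order 0.80).

Where on the path is S8-C2 midway? S8-C2 is half changed at 55% of the stretch of the path in which the bonds change.

Where does the transition state lie? The transition state lies at 73% of that stretch. The blind forecast that the transition state would be late holds: judged by how far the bond change has come at the transition state, 75% (under 40% early, over 60% late), the transition state is late; the per cent of the stretch says where it lies on the way, which is another measure.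

How high is that transition state? One answer is a 32.3 kcal/mol barrier in electronic energy above the minimum at the reactant end of the path at ωB97M-V/def2-TZVP//B3LYP-D3(BJ)/def2-SVP in the gas phase. The path's own barrier is a 24.8 kcal/mol barrier in electronic energy above the minimum at the reactant end of the path at B3LYP-D3(BJ)/def2-SVP in the gas phase. The blind forecast of 26.0 kcal/mol for the barrier in electronic energy above the minimum at the reactant end of the path at B3LYP-D3(BJ)/def2-SVP in the gas phase came out 1.2 kcal/mol too high, which counts as a hit.

On the shape of the whole path: the blind forecast that the path would run in one stage holds: the path has a single stage.

Look once more at S8-C2: at 98% of the stretch of the path in which the bonds change the electronic energy at B3LYP-D3(BJ)/def2-SVP in the gas phase is 23.4 kcal/mol above the minimum at the reactant end of the path, with S8-C2 at 2.87 Å (bond order 0.09).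

At 98% of that stretch the path is not yet at its end: the energy there lies 4.3 kcal/mol above the minimum at the product end of the path. The step costs a reaction energy of 19.1 kcal/mol in electronic energy between the minima at the two ends of the path at B3LYP-D3(BJ)/def2-SVP in the gas phase.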